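On seeing the two structures, the forecaster thought of a ketene and an aldehyde closing a four-membered lactone ring. Partner A is `CO[C:3](C)=[C:7]=O`, which bears C3 and C7, and partner B is `[O:5]=[CH:9]C(F)F`, which bears O5 and C9. C3 carries the methoxy group and the methyl group, and C9 carries the difluoromethyl group. C3 is joined to C7 by a double bond, and C9 is joined to O5 by another. In the product, C3-C9 and C7-O5 are new bonds, while C3-C7 and C9-O5 drop to single bonds. The ring runs through C3, C7, O5 and C9, and C7 keeps its outer oxygen as a carbonyl group.

The forecaster reasoned that the two groups on C3 would make that carbon electron-rich and nucleophilic, but it mistook the cause: C3 owes that character to π donation from the ketene oxygen on C7. It reasoned that C7 would remain the electrophilic site for a carbonyl oxygen to attack. The forecaster argued that the difluoromethyl group would draw electron density from C9 and would make that carbon a good acceptor for C3. The same group should leave O5 a weaker donor. The forecaster judged that both partners would be activated toward each other, and it expected a barrier below that of an unactivated ketene and aldehyde. The forecaster pictured the carbonyl oxygen reaching C7 along an easy approach, and it expected C7-O5 to be the more advanced bond at the transition state. C3-C9 was expected to trail, since it would join a carbon bound for four substituents to a carbon bearing the difluoromethyl group. The forecaster concluded that a transition state with one bond well developed and the other still long would count as central.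

The path runs in one stage. What do the frontier orbitals of the two molecules look like? Partner A brings the HOMO of partner A at -5.4 eV at B3LYP-D3(BJ)/def2-SVP, and partner B brings the LUMO of partner B at -1.9 eV at B3LYP-D3(BJ)/def2-SVP. The gap from the HOMO of partner B to the LUMO of partner A at B3LYP-D3(BJ)/def2-SVP, 6.4 eV, is larger than the gap from the HOMO of partner A to the LUMO of partner B at B3LYP-D3(BJ)/def2-SVP, 3.5 eV.

The distribution of electrons along the path is the next question. By bond order is meant the Wiberg bond order in the IAO basis, by charge the IAO charge, at B3LYP-D3(BJ)/def2-SVP. In the balance between the molecules, partner A has given up 0.21 e of charge at the transition state, and partner B has taken up 0.21 e of charge at the transition state. Within partner B, the calculation has O5 with a charge of -0.36 e at the reactant end of the path and O5 with a charge of -0.46 e at the transition state.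

Energies enter at this point. What follows is enthalpy at ωB97M-V/def2-TZVP on geometries from B3LYP-D3(BJ)/def2-SVP in the gas phase wherever nothing else is named, with each barrier counted from the complex of the two partners. For the whole step the computed figure is a reaction energy of -40.0 kcal/mol in enthalpy between the minima at the two ends of the path at ωB97M-V/def2-TZVP//B3LYP-D3(BJ)/def2-SVP in the gas phase. What does it cost to bring the two molecules to the saddle point, and how is that cost divided? The electronic distortion energy of partner B at B3LYP-D3(BJ)/def2-SVP in the gas phase, 6.1 kcal/mol, is smaller than that of partner A, 15.6 kcal/mol. The calculation sets beside them an electronic interaction energy of -13.0 kcal/mol between the two distorted partners at the transition state at B3LYP-D3(BJ)/def2-SVP in the gas phase.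

How high is the climb from the complex? The barrier in enthalpy above the complex of the two partners in the gas phase, always with the saddle point and the minima on both sides as optimised at B3LYP-D3(BJ)/def2-SVP, comes to 17.5 kcal/mol at B3LYP-D3(BJ)/def2-SVP, 20.9 kcal/mol at M06-2X/6-311+G(d,p), 20.4 kcal/mol at M06-2X/def2-TZVP, 20.4 kcal/mol at ωB97X-D/6-311+G(d,p) and 18.8 kcal/mol at ωB97M-V/def2-TZVP. The blind forecast of 20.0 kcal/mol for the barrier in enthalpy above the complex of the two partners at ωB97M-V/def2-TZVP//B3LYP-D3(BJ)/def2-SVP in the gas phase came out 1.2 kcal/mol too high, which counts as a hit.

The geometry of the saddle point comes next, beginning with the new carbon-carbon contact. The optimised structure has C3-C9 measuring 2.23 Å at the transition state, and the path ends with C3-C9 measuring 1.56 Å at the product end of the path. The blind forecast of 2.25 Å for C3-C9 at the transition state came out 0.02 Å too long, which counts as a hit.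

The carbon-oxygen contact is the second distance to read. Here the calculation has C7-O5 measuring 2.11 Å, and the path ends with C7-O5 measuring 1.38 Å at the product end of the path. The blind forecast of 1.85 Å for C7-O5 at the transition state came out 0.26 Å too short.

How far have the electrons of these bonds moved at that point? The two new bonds carry a bond order of 0.28 for C3-C9 and a bond order of 0.23 for C7-O5. Of the bonds present from the start, the computed structure has a bond order of 1.28 for C3-C7 and a bond order of 1.51 for C9-O5. In terms of progress, C3-C9 has covered 29% of the way to its product bond order, and C7-O5 has covered 22% of the way to its product bond order. By this measure, the blind forecast that C7-O5 would be the more advanced bond does not hold. On average the two forming bonds stand at 25% of their change in bond order, with a synchronicity of 0.87 at the transition state. The blind forecast that the transition state would be central does not hold: the transition state is early.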